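A: I keep seeing several barriers quoted for one saddle point. Which of them is the barrier of this step?

B: Start with the drawing, `C/[CH:2]=[N+:4](/C)[O-:9].CO[C:6](C)=[CH2:3]>>CO[C@@:6]1(C)[C@@H:2](C)[N:4](C)[O:9][CH2:3]1`. C2 carries a methyl group and a hydrogen and is joined by a double bond to N4. N4 carries a methyl group and O9, with a formal positive charge on N4 and a formal negative charge on O9. In the other molecule, C6 carries a methoxy group and a methyl group, and C3 is a bare methylene end. Two bonds form, C2-C6 and O9-C3. C2-N4 drops to a single bond, and C6-C3 drops to a single bond. The new ring holds C2, N4, O9, C3 and C6, five atoms in all.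

The step drawn here, read from left to right, is a 1,3-dipolar cycloaddition of a nitrone to an alkene. The transition state of this path is endo, with methyl as the reference group, and its reacting atoms form a ring of five atoms.

So what is open? How high does that saddle point stand, which number belongs to which kind of energy, and what becomes of the number when the level of theory changes on the same geometries?

We need a convention before any number: unless something else is named, an energy here is an electronic energy at ωB97M-V/def2-TZVP on geometries from B3LYP-D3(BJ)/def2-SVP in the gas phase and a barrier is counted from the separated molecules. In the calculation, the step has a barrier that comes to 27.0 kcal/mol in electronic energy above the separated molecules at ωB97M-V/def2-TZVP//B3LYP-D3(BJ)/def2-SVP in the gas phase.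

Now climb through the kinds of energy, starting from that bare electronic value. The ladder begins at a barrier that comes to 28.6 kcal/mol in electronic energy with zero-point energy above the separated molecules at ωB97M-V/def2-TZVP//B3LYP-D3(BJ)/def2-SVP in the gas phase. Its next rung is a barrier that comes to 27.7 kcal/mol in enthalpy above the separated molecules at ωB97M-V/def2-TZVP//B3LYP-D3(BJ)/def2-SVP in the gas phase. The rung after that is a barrier that comes to 42.4 kcal/mol in free energy (harmonic, 1 atm) above the separated molecules at ωB97M-V/def2-TZVP//B3LYP-D3(BJ)/def2-SVP in the gas phase.

The low modes can be handled in another way. The treatment after Grimme gives each vibration an entropy between that of a harmonic oscillator and that of a free rotor, closer to the rotor the softer the vibration, while zero-point energy and enthalpy stay harmonic. That treatment brings a barrier that comes to 42.5 kcal/mol in free energy (low modes after Grimme, 1 atm) above the separated molecules at ωB97M-V/def2-TZVP//B3LYP-D3(BJ)/def2-SVP in the gas phase.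

The standard state is the remaining switch. On the harmonic side, the switch brings a barrier that comes to 40.5 kcal/mol in free energy (harmonic, 1 M) above the separated molecules at ωB97M-V/def2-TZVP//B3LYP-D3(BJ)/def2-SVP in the gas phase. With the low modes after Grimme, it brings a barrier that comes to 40.6 kcal/mol in free energy (low modes after Grimme, 1 M) above the separated molecules at ωB97M-V/def2-TZVP//B3LYP-D3(BJ)/def2-SVP in the gas phase.

Next, keep the geometries and change the level. The barrier in electronic energy above the separated molecules in the gas phase, always with the saddle point and the minima on both sides as optimised at B3LYP-D3(BJ)/def2-SVP, comes to 20.3 kcal/mol at B3LYP-D3(BJ)/def2-SVP, 22.9 kcal/mol at ωB97X-D/def2-SVP, 29.1 kcal/mol at ωB97X-D/def2-TZVP and 27.0 kcal/mol at ωB97M-V/def2-TZVP. Against the geometry's own level, from B3LYP-D3(BJ)/def2-SVP to ωB97X-D/def2-SVP//B3LYP-D3(BJ)/def2-SVP the barrier, counted from the separated molecules, rises by 2.6 kcal/mol; both barriers are in electronic energy in the gas phase. Likewise, from B3LYP-D3(BJ)/def2-SVP to ωB97X-D/def2-TZVP//B3LYP-D3(BJ)/def2-SVP the barrier, counted from the separated molecules, rises by 8.8 kcal/mol; both barriers are in electronic energy in the gas phase.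

That leaves where the step leads, the ring `CO[C@]1(C)CON(C)[C@@H]1C`. The path ends with a reaction energy of -11.1 kcal/mol in electronic energy between the minima at the two ends of the path at B3LYP-D3(BJ)/def2-SVP in the gas phase. The step shows a reaction energy of -16.9 kcal/mol in electronic energy between the minima at the two ends of the path at ωB97M-V/def2-TZVP//B3LYP-D3(BJ)/def2-SVP in the gas phase.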